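Before trusting any barrier, look at what the drawing itself says. The reactant `C[C:2]1=[C:1](N)C[C:3](=O)[O:5]1` is a ring of five atoms. C2 carries a methyl group and is bonded to the ring oxygen O5. C1, joined to C2 by a double bond, carries an amino group and a methylene neighbour. That methylene leads on to C3, a carbonyl carbon that is also bonded to O5. The product `C[C:2](=[O:5])[C:1]1(N)C[C:3]1=O` holds a ring of three carbons made of C1, the methylene and C3, with an acetyl group and the amino group both on C1.

Which bonds have to change to get from one to the other? C3-C1 forms. C3-O5 breaks. C2-O5 rises to a double bond, and C2-C1 drops to a single bond. The acyl carbon C3 thus moves from O5 to C1, and at the saddle point the reacting atoms C1, C2, O5 and C3 make up a ring of four atoms.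

The saddle point and the minima on both sides of it were optimised at B3LYP-D3(BJ)/def2-SVP; the other levels are single points on those geometries. A sceptic needs the convention before any energy: what follows is electronic energy at B3LYP-D3(BJ)/def2-SVP in the gas phase wherever nothing else is named, with each barrier counted from the minimum at the reactant end of the path.

What has to be known next? How far does the barrier move when the dispersion term is left out, and how far when the level is changed altogether?

On the dispersion question, at B3LYP-D3(BJ)/def2-SVP, in electronic energy, the D3(BJ) dispersion term moves the barrier, counted from the minimum at the reactant end of the path, by 0.3 kcal/mol, which counts as about the same.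

On the change of level, set against B3LYP-D3(BJ)/def2-SVP, ωB97M-V/def2-TZVP//B3LYP-D3(BJ)/def2-SVP moves the barrier, counted from the minimum at the reactant end of the path, by 0.9 kcal/mol, which counts as about the same, both in electronic energy in the gas phase.

With the shifts told, how high is the climb itself at each of the three levels? In the calculation, on the geometries optimised at B3LYP-D3(BJ)/def2-SVP, the saddle point's and those of the minima on both sides, the barrier in electronic energy above the minimum at the reactant end of the path in the gas phase comes to 54.6 kcal/mol at B3LYP-D3(BJ)/def2-SVP, 54.9 kcal/mol at B3LYP/def2-SVP and 55.5 kcal/mol at ωB97M-V/def2-TZVP.

And where does the product lie against the reactant? At the geometry's own level the step has a reaction energy in electronic energy between the minima at the two ends of the path at B3LYP-D3(BJ)/def2-SVP in the gas phase that comes to 39.0 kcal/mol.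

Leaving out the dispersion term yields a reaction energy in electronic energy between the minima at the two ends of the path at B3LYP/def2-SVP//B3LYP-D3(BJ)/def2-SVP in the gas phase that comes to 39.3 kcal/mol.

The third level returns a reaction energy in electronic energy between the minima at the two ends of the path at ωB97M-V/def2-TZVP//B3LYP-D3(BJ)/def2-SVP in the gas phase that comes to 39.1 kcal/mol.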